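`O=[C:3]=[C:7](F)F.Cl[C:1]#[CH:6]`

The one position that changes in this series is the group on C1 of the alkyne, and four groups are tried there: chloro, trifluoromethyl, tert-butyl and methoxy. The four alkynes are `C#CCl`, `C#CC(F)(F)F`, `C#CC(C)(C)C` and `C#COC`. The partner stays the same in all four cases: `O=[C:3]=[C:7](F)F`, with two fluorines on C7 and with C3 double-bonded to both the oxygen and C7. Written out for the chloro member, with the reacting atoms numbered, the reaction is `O=[C:3]=[C:7](F)F.Cl[C:1]#[CH:6]>>O=[C:3]1[C:7](F)(F)[CH:6]=[C:1]1Cl`.

All four members share this plan. Two bonds form, C7-C6 and C3-C1. The C7-C3 bond drops to a single bond. C1 and C6 are joined by a triple bond in each alkyne and by a double bond in each product. Each product is a four-membered ring ketone, for example `CO[C:1]1=[CH:6][C:7](F)(F)[C:3]1=O`. Going round that ring, the atoms are C3, C7, C6 and C1, and then back to C3. C3 carries the oxygen, C7 the two fluorines, C6 a hydrogen and C1 the group that varies.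

The variation sits right on a reacting atom: C1 is one end of the alkyne and takes the new bond to C3, while C6, the other end, keeps its hydrogen in every member. Read off the drawings, the four groups fall into two pairs by the atom tied to C1. In the chloro member that atom is chlorine and in the methoxy member it is oxygen; in the trifluoromethyl and tert-butyl members it is carbon. The trifluoromethyl carbon bears three fluorines, the tert-butyl carbon bears three methyl groups, and the methoxy oxygen bears one methyl group.

Anyone planning to make these rings has three questions. How high is the climb for each alkyne? Which other quantity moves from member to member along with that climb? And how far have the two new bonds come at the top?

Answering these takes energies, and unless something else is named, an energy here is an electronic energy at ωB97M-V/def2-TZVP on geometries from B3LYP-D3(BJ)/def2-SVP in the gas phase and a barrier is counted from the separated molecules. For these four alkynes, in rising order of the barrier in electronic energy above the separated molecules at ωB97M-V/def2-TZVP//B3LYP-D3(BJ)/def2-SVP in the gas phase: the tert-butyl member, 6.1 kcal/mol, and the methoxy member, 6.8 kcal/mol, about the same; the chloro member, 12.6 kcal/mol, and the trifluoromethyl member, 13.0 kcal/mol, about the same. That leaves a range of 6.9 kcal/mol between the lowest and the highest value of the barrier in electronic energy above the separated molecules at ωB97M-V/def2-TZVP//B3LYP-D3(BJ)/def2-SVP in the gas phase in the series.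

The next quantity is a distance inside the transition state, the gap between C7 and C6. In rising order of the length of C7-C6 at the transition state: the methoxy member, 2.71 Å, and the tert-butyl member, 2.71 Å, about the same; the chloro member, 2.76 Å; the trifluoromethyl member, 2.83 Å. Does that distance go along with the barrier here? Among the four members, in every pair that differs in both, the lower barrier in electronic energy above the separated molecules at ωB97M-V/def2-TZVP//B3LYP-D3(BJ)/def2-SVP in the gas phase goes with the shorter C7-C6 distance at the transition state. Now the whole step, from the separate molecules to the finished ring. Over that whole step, in rising order of the reaction energy in electronic energy between the separate, relaxed molecules of the two sides at ωB97M-V/def2-TZVP//B3LYP-D3(BJ)/def2-SVP in the gas phase: the methoxy member, -84.4 kcal/mol; the chloro member, -77.8 kcal/mol; the tert-butyl member, -74.6 kcal/mol; the trifluoromethyl member, -73.3 kcal/mol. Does the reaction energy go along with the barrier here? Among the four members, in three of the four pairs that differ in both, the lower barrier in electronic energy above the separated molecules at ωB97M-V/def2-TZVP//B3LYP-D3(BJ)/def2-SVP in the gas phase goes with the lower reaction energy between the separate, relaxed molecules of the two sides, in the other one with the higher. For the two new bonds inside each transition state, bond orders are Wiberg bond orders in the IAO basis, at B3LYP-D3(BJ)/def2-SVP.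

How far has each member got at the top of the climb? The transition state is early in all four members. In figures, on average the two forming bonds stand at 22% of their change in bond order at the transition state of the chloro member, and on average the two forming bonds stand at 22% of their change in bond order at the transition state of the trifluoromethyl member. For the other two, on average the two forming bonds stand at 22% of their change in bond order at the transition state of the tert-butyl member, and on average the two forming bonds stand at 20% of their change in bond order at the transition state of the methoxy member.

Which of the two new bonds has come further? At the transition state of the chloro member, C7-C6 is less advanced than C3-C1, and at the transition state of the trifluoromethyl member, C3-C1 is further along than C7-C6. For the other two, at the transition state of the tert-butyl member, C3-C1 is further along than C7-C6, and at the transition state of the methoxy member, C3-C1 is further along than C7-C6.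

And the distance at the other new bond? The optimised structures have C3-C1 at 1.97 Å at the transition state of the chloro member and C3-C1 at 1.98 Å at the transition state of the trifluoromethyl member. Beside them stand C3-C1 at 1.94 Å at the transition state of the tert-butyl member and C3-C1 at 1.97 Å at the transition state of the methoxy member.

How evenly do the two bonds form? The calculation gives a synchronicity of 0.48 at the transition state of the chloro member and a synchronicity of 0.52 at the transition state of the trifluoromethyl member. Next stand a synchronicity of 0.43 at the transition state of the tert-butyl member and a synchronicity of 0.40 at the transition state of the methoxy member.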